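Start with the groups on the reacting atoms, as the structures draw them: `Cl[C:5]#[N+:3][O-:1].COC(=O)[C:8]#[C:9]C(C)(C)C>>COC(=O)[c:8]1[c:5](Cl)[n:3][o:1][c:9]1C(C)(C)C`. The step drawn here, read from left to right, is a 1,3-dipolar cycloaddition of a nitrile oxide to an alkyne. What do you see in the nitrile oxide, `[O-:1][N+:3]#[C:5]Cl`? It is a chain of three atoms, C5, N3 and O1, and a chlorine atom sits on C5. C5-N3 is drawn as a triple bond and N3-O1 as a single bond, with a formal positive charge on N3 and a formal negative charge on O1. O1 carries nothing further, and C5 carries nothing beyond its chlorine. Now the alkyne, `COC(=O)[C:8]#[C:9]C(C)(C)C`. Its triple bond is C8-C9. What sits on those two carbons? C8 bears a methyl ester group, attached through the carbonyl carbon, and C9 bears a tert-butyl group. Neither alkyne carbon carries a hydrogen atom.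

Which bonds must form? There are two. C5-C8 forms, joining the carbon that bears chlorine to the carbon that bears the ester group. O1-C9 forms, joining the oxygen end of the chain to the carbon that bears the tert-butyl group. At the saddle point the reacting atoms O1, N3, C5, C8 and C9 form a ring of five atoms. And what of the two triple bonds? C5-N3 and C8-C9 are triple as drawn on the left, and neither stays triple in the product. What is new in that product, `COC(=O)[c:8]1[c:5](Cl)[n:3][o:1][c:9]1C(C)(C)C`? It is a neutral five-membered ring closed by the two new bonds, with the formal charges gone, and with chlorine on C5, the ester group on C8 and the tert-butyl group on C9.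

Counted from the separated molecules; in this class two molecules meet at the saddle point; all at B3LYP-D3(BJ)/def2-SVP in the gas phase, the geometries and harmonic frequencies too. Added here is the change in zero-point energy, the energy that a molecule's vibrations keep even at absolute zero. A correction of +0.6 kcal/mol leads from 3.5 kcal/mol in electronic energy to 4.1 kcal/mol with zero-point energy. In the 118 reactions counted for this class the median correction is +0.6 kcal/mol, four in five from +0.3 kcal/mol to +1.0 kcal/mol. Adding 0.6 kcal/mol to the electronic barrier of each of these reactions gave the one with zero-point energy to within 0.4 kcal/mol in at least four cases in five: the margin to keep. Here: 4.1 kcal/mol by the sum, 4.1 kcal/mol by the calculation: 0.0 kcal/mol apart, inside the margin.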